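How high is the barrier of the step `C=C/[CH:6]=[N+:1](\C)[CH2-:8].CCO[C:7]#[CH:2]>>C=C[C@@H:6]1[N:1](C)[CH2:8][CH:2]=[C:7]1OCC`, and what does its transition state look like? The forecaster could see the structures, the bonds that change, the level and the medium, but it could see no number of the calculation.

As drawn, from left to right, this step is a 1,3-dipolar cycloaddition of an azomethine ylide to an alkyne.

Partner A is `C=C/[CH:6]=[N+:1](/[CH2-:8])C`, which bears N1, C6 and C8, and partner B is `[CH:2]#[C:7]OCC`, which bears C2 and C7. Two bonds form, C6-C7 and C8-C2, and they close a ring of five atoms: N1, C6, C7, C2 and C8. As drawn, C7-C2 goes from a triple to a double bond, C6-N1 goes from a double to a single bond, C7 keeps its ethoxy group, C6 keeps its vinyl group and N1 keeps its methyl group.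

The forecaster reasoned that the bare methylene end C8 would be the more nucleophilic end of the ylide. It thought that the vinyl group on C6 would spread out the electron density at that end. It reasoned, mistakenly, that the ethoxy group on C7 would push the accepting character onto the terminal C2, when in fact this pi donor makes C2 the nucleophilic end of the alkyne. The forecaster concluded that C8 should reach for C2 and that C6-C7 should lag. C8-C2 was therefore expected to be clearly shorter than C6-C7 at the transition state. The forecaster judged that conjugation with the vinyl group should stabilise partner A. It argued that the alkyne should be a weak acceptor, which should weaken the main orbital interaction. It expected a further cost in free energy from bringing two molecules together. Forming two strong sigma bonds should release a great deal of energy, and the transition state should therefore lie early with the forming bonds still long.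

The calculation locates a saddle point with a single imaginary frequency of 287i cm-1. The optimised structure has a C6-C7 distance of 2.47 Å at the transition state. The forecast of 2.45 Å for C6-C7 proved 0.02 Å too short, which counts as a hit. The other forming bond stands at a C8-C2 distance of 2.51 Å. The forecast of 2.15 Å for C8-C2 proved 0.36 Å too short. For scale, the new bonds arrive at a C6-C7 distance of 1.51 Å at the product end of the path and a C8-C2 distance of 1.51 Å. In the motion across the saddle point, C6-C7 makes up 44% of the stretching of the two forming bonds in the imaginary mode, and C8-C2 makes up 56% of the stretching of the two forming bonds in the imaginary mode.

For the progress of the bonds, by bond order is meant the Wiberg bond order in the IAO basis, by charge the IAO charge, at B3LYP-D3(BJ)/def2-SVP. The saddle point carries a bond order of 0.17 for C6-C7 at the transition state and a bond order of 0.20 for C8-C2. The neighbouring bonds of the partners stand at a bond order of 2.53 for C7-C2, a bond order of 1.28 for C6-N1 and a bond order of 1.35 for N1-C8. C6-C7 has made 17% of its change in bond order, and C8-C2 has made 19% of its change in bond order. On average the two forming bonds stand at 18% of their change in bond order. As to the look of the transition state, the blind forecast that the transition state would be early holds: this is an early transition state.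

What remains is the height of the barrier. Unless the sentence names something else, read every energy as free energy (low modes after Grimme, 1 M) at ωB97M-V/def2-TZVP on geometries from B3LYP-D3(BJ)/def2-SVP in the gas phase and every barrier as measured from the separated molecules. On the frontier orbitals of the two partners, the gap from the HOMO of partner A to the LUMO of partner B at B3LYP-D3(BJ)/def2-SVP, 5.5 eV, and the gap from the HOMO of partner B to the LUMO of partner A at B3LYP-D3(BJ)/def2-SVP, 5.7 eV, are about the same. Partner A has given up 0.12 e of charge at the transition state, and partner B has taken up 0.12 e of charge at the transition state. As for the cost of reshaping, the electronic distortion energy of partner B at B3LYP-D3(BJ)/def2-SVP in the gas phase, 6.9 kcal/mol, is larger than that of partner A, 4.3 kcal/mol. Against this stands an electronic interaction energy of -11.6 kcal/mol between the two distorted partners at the transition state at B3LYP-D3(BJ)/def2-SVP in the gas phase. Over the whole step the calculation gives a reaction energy that comes to -76.2 kcal/mol between the separate, relaxed molecules of the two sides, in free energy (low modes after Grimme, 1 M) at ωB97M-V/def2-TZVP//B3LYP-D3(BJ)/def2-SVP in the gas phase. Level after level on the same structures (the saddle point and the minima on both sides, from B3LYP-D3(BJ)/def2-SVP), the barrier in free energy (low modes after Grimme, 1 M) above the separated molecules in the gas phase reads 11.7 kcal/mol at B3LYP-D3(BJ)/def2-SVP, 14.3 kcal/mol at B3LYP-D3(BJ)/def2-TZVP, 12.9 kcal/mol at M06-2X/6-311+G(d,p), 11.6 kcal/mol at M06-2X/6-31G(d) and 13.0 kcal/mol at ωB97M-V/def2-TZVP. The blind forecast of 21.0 kcal/mol for the barrier in free energy (low modes after Grimme, 1 M) above the separated molecules at ωB97M-V/def2-TZVP//B3LYP-D3(BJ)/def2-SVP in the gas phase proved 8.0 kcal/mol too high.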